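We begin with the drawing and read off what sits on the reacting atoms: `c1(c(N2CCC(CC2)O)ccc(c1C(=O)O)N1CCC(O)CC1)[C@:3](OCC(F)(F)F)([O-:2])[NH+:10]1CCCC1.c1c[c:6]([nH:5]cc1)=[O:11]>>OC1CCN(c2c(C(=O)O)c([C@:3]([N:10]3CCCC3)(OCC(F)(F)F)[OH:2])c(N3CCC(CC3)O)cc2)CC1.c1c[c:6]([OH:11])[n:5]cc1`. C3 is a tetrahedral carbon with four different neighbours: a benzene ring, the oxygen of the trifluoroethoxy group, the negatively charged O2 and the positively charged N10. On the two ring carbons flanking C3 we see a carboxylic acid group and a piperidine ring that bears a hydroxyl group and is joined through its nitrogen. N10 belongs to a five-membered ring and bears H10. In the pyridone, N5 bears H5 and is bonded to C6, and C6 carries O11 as its carbonyl oxygen.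

Now we compare the two sides of the arrow. Two bonds must form, O2-H5 and H10-O11, and two must break, N10-H10 and N5-H5. In the products, N10 has lost its formal charge, O2 is a hydroxyl oxygen, and O11 is a hydroxyl oxygen on a pyridine ring.

The step is a proton relay by way of 2-pyridone which converts a zwitterionic tetrahedral adduct into the neutral form.

From these structures the forecaster reasoned that neutralising the two charges should release energy. The forecaster argued that this release should ease the barrier. The forecaster thought that O2 should pull strongly on H5. The forecaster reasoned that moving H5 first should make O11 strongly basic, and that O11 should then take H10. From the structures one would expect H5 to sit largely on O2 at the saddle. One would expect H10 to stay mainly on N10, only partly bonded to O11.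

So what does the saddle point look like? The computed structure shows lengths of 1.16 Å for O2-H5 and 1.53 Å for H10-O11 and 1.09 Å for N10-H10 and 1.33 Å for N5-H5 at the transition state. The forecast of 1.15 Å for O2-H5 ended up 0.01 Å too short. The forecast of 1.40 Å for H10-O11 ended up 0.13 Å too short.

Next we ask about the bonds themselves. The bond orders are Wiberg values, from GFN2-xTB. For the two bonds that form, we read a bond order of 0.49 for O2-H5 in the transition state and a bond order of 0.17 for H10-O11. For the two that break, we read a bond order of 0.72 for N10-H10 and a bond order of 0.38 for N5-H5. Around them, the calculation shows a bond order of 1.15 for C3-O2, a bond order of 0.81 for C3-N10 and a bond order of 1.40 for O11-C6.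

That brings us to the energies. A neural network potential named OrbMol v2 produced the structures and energies. Gas-phase electronic energy is meant, measured from the minimum on the reactant side, unless noted; at the reactant end the molecules lie together as one complex.

The climb comes out as a 3.9 kcal/mol barrier. The blind guess of 4.0 kcal/mol for the barrier ended up 0.1 kcal/mol too high. The path was followed from a single starting conformer.

And what is the balance of the whole step? We write down a reaction energy of -2.4 kcal/mol, from the first minimum to the last, with the products still together as one complex. The potential was fitted to ωB97M-V/def2-TZVPD. To match DFT on steps of this kind, the energy of the saddle point was lowered by three tenths of a kcal/mol.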